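`CO[C:8](=O)[C@@:9]1(C)[CH:5]=[CH:1][C:4](c2ccccc2Cl)=[CH:6]1>>CO[C:8](=O)[C@@H:5]1[C:9](C)=[CH:6][C:4](c2ccccc2Cl)=[CH:1]1`

`CO[C:8](=O)[C@@:9]1(C)[CH:5]=[CH:1][C:4](c2cc(F)cc(F)c2)=[CH:6]1>>CO[C:8](=O)[C@@H:5]1[C:9](C)=[CH:6][C:4](c2cc(F)cc(F)c2)=[CH:1]1`

As drawn, from left to right, either reaction is a [1,5]-sigmatropic shift of an acyl group around a cyclopentadiene ring.

The single change between the two is the group on C4. The 2-chlorophenyl member has a phenyl ring there with chlorine on an ortho carbon; the 3,5-difluorophenyl member has a phenyl ring with fluorine on both meta carbons. Rest of the drawing: identical.

Each reactant is a cyclopentadiene, a five-membered carbon ring with two double bonds. Going round the ring: C9, C5, C1, C4, C6. C9 is the saturated ring carbon and bears a methyl group and the methyl ester group, whose carbonyl carbon is C8. One ring double bond joins C5 and C1, the other C4 and C6.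

In both reactions, C8-C5 forms and C8-C9 breaks, so the ester group ends up on C5, the ring neighbour of C9, and the methyl group stays on C9. Around the ring, C9-C6 rises to a double bond and C1-C4 rises to a double bond, while C5-C1 drops to a single bond and C4-C6 drops to a single bond.

Note the position of the changed group: C4 is neither C5 nor C9 and is bonded to neither of them. It sits further off, joined to C1 and C6.

Products: each is again a cyclopentadiene, its saturated ring carbon now C5, bearing hydrogen and the ester group. C9 is now a double-bonded ring carbon with its methyl group, and the aryl group is still on C4.

The kind of energy and the level stay the same throughout: electronic energy, at B3LYP-D3(BJ)/def2-SVP; a gap is called only where it is larger than 1.0 kcal/mol; the zero of both barriers is the reactant at its lowest located minimum; each structure is the one optimised in the gas phase, with the solvent model added by a single-point calculation.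

The 2-chlorophenyl member's barrier stands at 28.9 kcal/mol and the 3,5-difluorophenyl member's at 28.2 kcal/mol in the gas phase: 0.7 kcal/mol apart, and so too close to call.

The 2-chlorophenyl member comes to a barrier of 28.8 kcal/mol in a conductor-like polarizable continuum model of acetonitrile, the 3,5-difluorophenyl member to one of 27.7 kcal/mol; between the two lies a gap of 1.1 kcal/mol, the 3,5-difluorophenyl member being the lower.

Set against the gas phase, the conductor-like model of acetonitrile moves the 2-chlorophenyl member's barrier by -0.1 kcal/mol and the 3,5-difluorophenyl member's by -0.5 kcal/mol; taken as the 3,5-difluorophenyl member's barrier less the 2-chlorophenyl member's, the gap is -0.7 kcal/mol in the gas phase and -1.1 kcal/mol in the conductor-like model of acetonitrile, a move of 0.4 kcal/mol.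

Taking the counted pairs of the class together, 119 pairs of 98 reactions, the median size of a barrier's move is 0.4 kcal/mol, that of a gap's move 0.3 kcal/mol; 0.7 kcal/mol or less is the move of eight gaps in ten; of the 33 pairs whose gap is called in the gas phase, the order in the conductor-like model of acetonitrile is the same in 28, the reverse in none and too close to call in 5; the class's count takes in this pair too.

Turning to a further pair of the class, the estimate of the gap in the conductor-like model of acetonitrile is the gap in the gas phase, to within 0.7 kcal/mol in eight cases of ten; the barriers themselves move somewhat further: 0.4 kcal/mol in the median against 0.3 kcal/mol, less than twice as far; how true the continuum model is lies outside these numbers.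

For this pair the gap's move is 0.4 kcal/mol: within the 0.7 kcal/mol that covers eight cases of ten; in the gas phase the two are too close to call; in the conductor-like model of acetonitrile the 3,5-difluorophenyl member has the lower barrier.

How often such an estimate holds was counted on some computed cases of the class; for further cases it may hold less often.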